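The labels in `Fc1ccc([C:4]#[N+:9][S-:2])cc1.C[C:1]#[C:7]Br>>C[c:1]1[s:2][n:9][c:4](-c2ccc(F)cc2)[c:7]1Br` mark the bonds to be made, C4-C7 and S2-C1, and the two bonds drawn as triple bonds on the left, C4-N9 and C7-C1, which end up as ring bonds. The step drawn here, read from left to right, is a 1,3-dipolar cycloaddition of a nitrile sulfide to an alkyne. The nitrile sulfide is `Fc1ccc([C:4]#[N+:9][S-:2])cc1`, and its reacting part is a chain of three atoms, C4, N9 and S2. C4 is joined to N9 by a triple bond, and N9 is joined to S2 by a single bond. N9 carries a formal positive charge and S2 a formal negative one. C4, at one end of the chain, bears a phenyl ring with a fluorine atom para to the point of attachment. S2, at the other end, bears no further group. The alkyne is `C[C:1]#[C:7]Br`, with C7-C1 as its triple bond. C1 bears a methyl group and C7 bears a bromine atom, and neither alkyne carbon carries a hydrogen. The pairing as drawn is specific: C4 of the nitrile sulfide meets C7, the carbon with the bromine, and S2 meets C1, the carbon with the methyl group. No bond is drawn as breaking outright. The product is `C[c:1]1[s:2][n:9][c:4](-c2ccc(F)cc2)[c:7]1Br`, and what is new in it is a five-membered ring of one sulfur, one nitrogen and three carbon atoms, with no formal charge left. In that ring C1 bears the methyl group, C7 the bromine atom and C4 the fluorophenyl ring, while S2 and N9 bear no substituent. Geometries from B3LYP-D3(BJ)/def2-SVP; on them electronic energies in the gas phase, barriers from the separated molecules. This step's barrier is 18.4 kcal/mol at B3LYP/def2-SVP and 8.9 kcal/mol at B3LYP-D3(BJ)/def2-SVP: it moves by -9.5 kcal/mol. Its class, 298 steps computed alike, has a median of -8.1 kcal/mol for that change, with eight of ten from -10.0 kcal/mol to -6.1 kcal/mol: this step lies inside that span. What to allow for on a next step of this class computed alike: 2.0 kcal/mol around the barrier at B3LYP/def2-SVP with the class's median added, as in eight of ten or more of these steps. Held against this step: the sum, 10.3 kcal/mol, lies 1.4 kcal/mol from the barrier at B3LYP-D3(BJ)/def2-SVP, 8.9 kcal/mol: inside the allowance.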